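Notes to self. Reactant end of the path, everything still as drawn on the left. In `C[Se:1]c1ccco1`, Se1 carries a methyl group and a five-membered ring with one oxygen in it. In `[O:8]=[C:9]([O:7][OH:4])C1CC1`, a three-membered carbon ring is attached to C9. C9 is double-bonded to O8 and single-bonded to O7, O7 is joined to O4, and O4 carries H4. O7 and O4 make up the peroxide link, so keep the two apart: O7 is the oxygen on C9, O4 the one with the hydrogen. The full step with labels is `C[Se:1]c1ccco1.C1CC1[C:9](=[O:8])[O:7][OH:4]>>C[Se@@:1](c1ccco1)=[O:4].C1CC1[C:9]([OH:8])=[O:7]`. The step drawn here, read from left to right, is an oxidation of a selenide to the selenoxide by a peracid.

Reading the two sides against each other, Se1-O4 forms and H4-O8 forms, while O4-H4 breaks and O4-O7 breaks. So O4 moves from O7 over to Se1, and H4 moves from O4 over to O8. O7-C9 rises to a double bond and C9-O8 drops to a single bond. On the right, Se1 keeps its methyl group and its ring and now holds O4 as a double-bonded oxygen, while C9 still carries the three-membered ring. Each of the two forming and two breaking bonds holds O4 or H4. Those are the two atoms to follow along the path.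

Conventions for these notes: energies are given in electronic energy at B3LYP-D3(BJ)/def2-SVP in the gas phase and a barrier is counted from the complex of the two partners, unless something else is named. Also, by bond order is meant the Wiberg bond order in the IAO basis, by charge the IAO charge.

For O4 and H4 and their bonds, 3% of the way along the stretch of the path in which the bonds change, the electronic energy at B3LYP-D3(BJ)/def2-SVP in the gas phase lies 9.3 kcal/mol above the complex of the two partners; Se1-O4 measures 2.60 Å (bond order 0.08), H4-O8 measures 1.78 Å (0.09), O4-H4 measures 0.99 Å (0.75), O4-O7 measures 1.47 Å (0.90).

Where does the transition state lie? The transition state is reached at 40% of the stretch of the path in which the bonds change. The climb to it comes out as a barrier of 14.5 kcal/mol at B3LYP-D3(BJ)/def2-SVP in the gas phase, in electronic energy, above the complex of the two partners. Right beside that stands a barrier of 22.7 kcal/mol at ωB97M-V/def2-TZVP//B3LYP-D3(BJ)/def2-SVP in the gas phase, in electronic energy, above the complex of the two partners.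

How far have the four bonds come there? Early or late is judged here by the bond orders: on average the four forming and breaking bonds have come 25% of their way at the transition state (early under 40%, late over 60%), which makes it early; the place on the way, in per cent of the stretch, is a second measure. Which bonds are further along at that point? At the transition state, Se1-O4 is further along than H4-O8, and at the transition state, O4-O7 is further along than O4-H4.

Do the bonds change together or one after the other? Along the path Se1-O4 changes before O4-H4, and along the path H4-O8 lags behind O4-O7. And the two bonds at H4, how do they stand to each other? Along the path H4-O8 and O4-H4 change together. Over the full stretch, along the path the bonds change in one stage.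

On the far side of the transition state, how do Se1-O4 and O4-O7 stand? 51% of the way along the stretch of the path in which the bonds change, the electronic energy at B3LYP-D3(BJ)/def2-SVP in the gas phase lies 13.8 kcal/mol above the complex of the two partners; Se1-O4 measures 2.13 Å (bond order 0.54), H4-O8 measures 1.67 Å (0.14), O4-H4 measures 1.01 Å (0.72), O4-O7 measures 1.93 Å (0.39).

In the calculation, at 51% of that stretch the path is not yet at its end: the energy there lies 46.1 kcal/mol above the minimum at the product end of the path. The step as a whole comes to a reaction energy of -32.3 kcal/mol at B3LYP-D3(BJ)/def2-SVP in the gas phase, in electronic energy, between the minima at the two ends of the path.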